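`[CH3:8][OH:5].CC(C)C[C:9](C(F)(F)F)=[O:6]>>[CH2:8]=[O:5].CC(C)C[C@@H:9](C(F)(F)F)[OH:6]`

`[CH3:8][OH:5].FC(F)(F)[C:9](c1ccccn1)=[O:6]>>[CH2:8]=[O:5].FC(F)(F)[C@H:9](c1ccccn1)[OH:6]`

The pair shown is made of two reactions of a single class: from left to right as drawn, an uncatalysed transfer of two hydrogens from an alcohol to a carbonyl group each time.

One group separates the two reactions: the isobutyl member has an isobutyl group on C9, the 2-pyridyl member a 2-pyridyl group. On the left-hand side of each reaction stand methanol, with H8 on C8 and H5 on O5, and a ketone whose carbonyl group is made up of C9 and O6, with a trifluoromethyl group also on C9. On the right-hand side stand formaldehyde, made up of C8 and O5, and a secondary alcohol. In both members the right-hand side has two bonds that the left-hand side lacks, H8-C9 and H5-O6, and the bonds H8-C8 and O5-H5 are gone. C8-O5 rises to a double bond, and C9-O6 drops to a single bond. The varied group sits directly on C9, an atom whose bonds change, on each side of the reaction: on the left on the carbonyl carbon, on the right on the carbon that bears the former H8 and the hydroxyl oxygen O6. The isobutyl group is attached through its methylene carbon, the 2-pyridyl group through the ring carbon next to the ring nitrogen.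

A difference of 1.0 kcal/mol or less is too close to call; above that, the lower reaction energy is the more negative or less positive one; what is compared throughout is the electronic reaction energy in the gas phase; one definition serves both members: right-hand side less left-hand side, taken between the separate, relaxed molecules of the two sides; the structures of reactants and products were optimised once, at B3LYP-D3(BJ)/def2-SVP, and both levels use them. The reaction energies at B3LYP/def2-SVP are 1.4 kcal/mol (the isobutyl member) and -1.9 kcal/mol (the 2-pyridyl member); the difference comes to 3.3 kcal/mol, and the lower value belongs to the 2-pyridyl member. At B3LYP-D3(BJ)/def2-SVP, 0.4 kcal/mol is computed as the reaction energy of the isobutyl member, -3.0 kcal/mol as that of the 2-pyridyl member; the difference comes to 3.4 kcal/mol, and the lower value belongs to the 2-pyridyl member. The difference, the 2-pyridyl member's reaction energy less the isobutyl member's, is itself a reaction energy: that of a formal exchange, the 2-pyridyl member's reaction run forwards and the isobutyl member's run backwards. On going from B3LYP/def2-SVP to B3LYP-D3(BJ)/def2-SVP the reaction energy of the isobutyl member shifts by -1.0 kcal/mol, the one of the 2-pyridyl member by -1.1 kcal/mol; the difference reads -3.3 kcal/mol at B3LYP/def2-SVP and -3.4 kcal/mol at B3LYP-D3(BJ)/def2-SVP and so changes by 0.1 kcal/mol. The count for this class covers 249 pairs built from 225 reactions: a pair's difference changes by a median of 0.2 kcal/mol, against 0.6 kcal/mol for a reaction energy alone, both as sizes; in eight pairs out of ten the change is 0.4 kcal/mol or less; a lower member can be named at B3LYP/def2-SVP in 162 pairs: at B3LYP-D3(BJ)/def2-SVP the same member is lower in 152, the other in none, and the call is too close in 10; this pair is part of that count. If the pair is a new one of this class, carry the difference at B3LYP/def2-SVP over unchanged; eight times out of ten the difference at B3LYP-D3(BJ)/def2-SVP lies within 0.4 kcal/mol of that; the lower member stays the lower in 152 of 162 pairs that can be ranked; the 0.2 kcal/mol of a difference compares with 0.6 kcal/mol for a reaction energy on its own: at least double; the counts compare one setting with the other and give no verdict on either level. This pair: a change of 0.1 kcal/mol in the difference, within the 0.4 kcal/mol that covers eight pairs in ten; at B3LYP/def2-SVP as at B3LYP-D3(BJ)/def2-SVP, the lower reaction energy belongs to the 2-pyridyl member.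

How often such an estimate holds was counted on some computed cases of the class; for further cases it may hold less often.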